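`C[C:9](=[S:5])[O:4][c:2]1ccccc1-c1cccnc1`

C2-S5 has to be made and C2-O4 has to be broken in `C[C:9](=[S:5])[O:4][c:2]1ccccc1-c1cccnc1>>C[C:9]([S:5][c:2]1ccccc1-c1cccnc1)=[O:4]`. The step drawn here, read from left to right, is a 1,3 shift of an aryl group from oxygen to sulfur in O-aryl thiono compounds.

What is the molecule on the left? It is a thiono ester with a biaryl on its oxygen. Its central carbon, C9, carries a methyl group and is doubly bonded to S5 and singly bonded to O4. O4 is a bridge between two carbons, C9 and C2, while S5 has C9 as its sole partner.

What is the molecule on the right? It is an isomer of the left-hand molecule, a thioester whose sulfur bears the biaryl. Here S5 is the bridge, between C9 and C2, and O4 has C9 as its sole partner.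

What does this mean for the bonds at C9? O4-C9 rises to a double bond and C9-S5 drops to a single bond. C9 is the carbon of a carbonyl group on the product side, where the reactant has a thiocarbonyl group.

What sits at C2? C2 is a carbon of a benzene ring and passes from O4 to S5. It has two ring neighbours: one bears a hydrogen, and the other bears a pyridine ring.

How is the pyridine ring attached? Its point of attachment is a carbon with one ring carbon between it and the ring nitrogen. The benzene ring and the pyridine ring each have six atoms.

The two levels differ in how the energy is computed, not in the structures: the geometries are those of B3LYP-D3(BJ)/def2-SVP; electronic energies in the gas phase are used throughout; by reaction energy is meant the difference between the reactant and the product, each at its lowest located minimum.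

At B3LYP-D3(BJ)/def2-SVP this step's reaction energy is -10.0 kcal/mol; at B3LYP-D3(BJ)/def2-TZVP it is -12.4 kcal/mol: the reaction energy shifts by -2.4 kcal/mol.

Over 253 counted steps of this class, the median shift is -2.4 kcal/mol, with eight of ten between -2.9 kcal/mol and -2.2 kcal/mol; this step, one of those counted, lies inside that span.

For a further step in this class, its reaction energy at B3LYP-D3(BJ)/def2-SVP less 2.4 kcal/mol stands for the one at B3LYP-D3(BJ)/def2-TZVP, give or take 0.5 kcal/mol, that span's farthest reach from its median; that margin is on the change of level alone.

On this step -10.0 kcal/mol less 2.4 kcal/mol gives -12.4 kcal/mol, which is the value computed at B3LYP-D3(BJ)/def2-TZVP to the tenth; taken over unchanged, the value at B3LYP-D3(BJ)/def2-SVP would lie 2.4 kcal/mol from the one at B3LYP-D3(BJ)/def2-TZVP.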